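`CC[C:9]([CH:5]=[CH2:2])=[CH2:4].C[C:6](C(=O)C(F)(F)F)=[CH2:3]`

The ring we care about has six atoms, C2, C5, C9 and C4 from one molecule and C3 and C6 from the other, and this is how the board looks: `CC[C:9]([CH:5]=[CH2:2])=[CH2:4].C[C:6](C(=O)C(F)(F)F)=[CH2:3]>>CC[C:9]1=[CH:5][CH2:2][CH2:3][C@@:6](C)(C(=O)C(F)(F)F)[CH2:4]1`.

The step drawn here, read from left to right, is a Diels-Alder reaction.

Let us read the partners. In `[CH2:2]=[CH:5][C:9](=[CH2:4])CC` the carbons C2 and C4 are the two methylene ends, and C9 carries the ethyl group. In `[CH2:3]=[C:6](C)C(=O)C(F)(F)F` the carbon C3 is the methylene end, and C6 carries a methyl group and the trifluoroacetyl group. The new bonds join these ends: C2-C3 forms and C4-C6 forms. C2-C5 drops to a single bond, C9-C4 drops to a single bond, C3-C6 drops to a single bond, and C5-C9 rises to a double bond. The product, `CCC1=CCC[C@@](C)(C(=O)C(F)(F)F)C1`, has one ring of six carbons. The transition state we look at is endo, with the trifluoroacetyl group as the reference, and s-cis.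

Now we come to the number everyone asks for. How high is the barrier at this saddle point? Counted from which starting point? With which level of theory, and in which medium?

We need a convention before any energy goes on the board: unless something else is named, barriers are counted from the separated molecules and given in electronic energy, in the gas phase, at ωB97M-V/def2-TZVP//B3LYP-D3(BJ)/def2-SVP. With that agreed, the calculation finds a 14.6 kcal/mol barrier above the separated molecules, in electronic energy at ωB97M-V/def2-TZVP//B3LYP-D3(BJ)/def2-SVP in the gas phase.

The separated molecules are one zero. A second zero gives a 17.0 kcal/mol barrier above the complex of the two partners, in electronic energy at ωB97M-V/def2-TZVP//B3LYP-D3(BJ)/def2-SVP in the gas phase. How far apart do the two zeros lie at the level of the geometries? Counted from the complex of the two partners the barrier in electronic energy at B3LYP-D3(BJ)/def2-SVP in the gas phase is 5.0 kcal/mol higher than counted from the separated molecules. One caution: in a basis of this size each partner borrows the other's basis functions once the two are close, which lowers the complex and the transition state by a few kcal/mol against the separated molecules (basis-set superposition).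

Next we hold the geometries still and change the level of theory. What does each level give?

Set side by side, on the geometries optimised at B3LYP-D3(BJ)/def2-SVP, the saddle point's and those of the minima on both sides, the barrier in electronic energy above the separated molecules in the gas phase comes to 6.0 kcal/mol at B3LYP-D3(BJ)/def2-SVP, 11.4 kcal/mol at B3LYP-D3(BJ)/def2-TZVP, 9.7 kcal/mol at M06-2X/6-31G(d), 4.5 kcal/mol at PBE0-D3(BJ)/def2-SVP and 14.6 kcal/mol at ωB97M-V/def2-TZVP.

How far does each one move from the level that made the geometries? We take them one at a time. With B3LYP-D3(BJ)/def2-SVP as the reference, B3LYP-D3(BJ)/def2-TZVP//B3LYP-D3(BJ)/def2-SVP gives a barrier, counted from the separated molecules, that is 5.4 kcal/mol higher, in electronic energy in the gas phase. Next, with B3LYP-D3(BJ)/def2-SVP as the reference, M06-2X/6-31G(d)//B3LYP-D3(BJ)/def2-SVP gives a barrier, counted from the separated molecules, that is 3.7 kcal/mol higher, in electronic energy in the gas phase. Then, with B3LYP-D3(BJ)/def2-SVP as the reference, PBE0-D3(BJ)/def2-SVP//B3LYP-D3(BJ)/def2-SVP gives a barrier, counted from the separated molecules, that is 1.5 kcal/mol lower, in electronic energy in the gas phase.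

What remains is the medium, and we go through four continuum settings in turn. At B3LYP-D3(BJ)/def2-SVP, in electronic energy, a conductor-like polarizable continuum model of acetonitrile in place of the gas phase moves the barrier, counted from the separated molecules, by 0.2 kcal/mol: the two values count as about the same. Next, at B3LYP-D3(BJ)/def2-SVP, in electronic energy, the SMD (solvation model based on density) continuum model of acetonitrile in place of the gas phase moves the barrier, counted from the separated molecules, by 0.4 kcal/mol: the two values count as about the same. Then, at B3LYP-D3(BJ)/def2-SVP, in electronic energy, a conductor-like polarizable continuum model of toluene in place of the gas phase moves the barrier, counted from the separated molecules, by 0.0 kcal/mol: the two values count as about the same. And with the fourth setting, at B3LYP-D3(BJ)/def2-SVP, in electronic energy, the SMD (solvation model based on density) continuum model of toluene in place of the gas phase moves the barrier, counted from the separated molecules, by 0.2 kcal/mol: the two values count as about the same.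

Where does the step lead? The step shows a reaction energy that comes to -34.0 kcal/mol between the minima at the two ends of the path, in electronic energy at B3LYP-D3(BJ)/def2-SVP in the gas phase. We find a reaction energy that comes to -37.2 kcal/mol between the minima at the two ends of the path, in electronic energy at ωB97M-V/def2-TZVP//B3LYP-D3(BJ)/def2-SVP in the gas phase.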